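I begin with what the forecaster had in front of it. It could not see any calculated number. It could see the structures, the bonds that change, the level and the medium.

The step as drawn is `c1ccc([N+:5](=[CH2:3])[O-:1])cc1.COCC[C:4]#[CH:9]>>COCC[C:4]1=[CH:9][O:1][N:5](c2ccccc2)[CH2:3]1`. The step drawn here, read from left to right, is a 1,3-dipolar cycloaddition of a nitrone to an alkyne. Partner A is `[CH2:3]=[N+:5]([O-:1])c1ccccc1`, which bears O1, C3 and N5, and partner B is `[CH:9]#[C:4]CCOC`, which bears C4 and C9.

I read the structures. N5 carries the phenyl ring, O1 and the methylene carbon C3. N5 bears a formal plus charge and O1 a formal minus charge. C4 carries the methoxyethyl chain. C9 is the terminal carbon of the triple bond. Two bonds form: C3-C4 and O1-C9. C3-N5 drops to a single bond. The C4-C9 triple bond is drawn as a double bond in the product. The product contains a ring of five atoms.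

Now the forecaster's reasoning. The forecaster mistook C3 for the nucleophilic end of the dipole, which in a nitrone is the oxygen. It thought that C4 would be the more electrophilic alkyne carbon. It expected C3-C4 to be noticeably shorter than O1-C9 at the transition state.

Then the height of the barrier. The forecaster argued that alkynes would be poorer partners than alkenes because the in-plane pi system would have to bend. It thought that the chain on C4 would resist the approach. It reasoned that the barrier should sit somewhat above that of a comparable alkene reaction. It assumed that the binding within the complex would have to be overcome as well.

Then the position of the transition state. The forecaster judged the step strongly exothermic. It concluded that the transition state should be early, with both forming bonds still long.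

I turn to the calculation. What follows is electronic energy at ωB97M-V/def2-TZVP on geometries from B3LYP-D3(BJ)/def2-SVP in the gas phase, with each barrier counted from the complex of the two partners, wherever nothing else is named. The path has a single stage. I go straight to the height of that stage. The calculation gives a barrier of 17.1 kcal/mol at ωB97M-V/def2-TZVP//B3LYP-D3(BJ)/def2-SVP in the gas phase, in electronic energy, above the complex of the two partners. The blind forecast of 18.0 kcal/mol for the barrier in electronic energy above the complex of the two partners at ωB97M-V/def2-TZVP//B3LYP-D3(BJ)/def2-SVP in the gas phase proved 0.9 kcal/mol too high, which counts as a hit. For the step as a whole I write down a reaction energy of -45.2 kcal/mol at ωB97M-V/def2-TZVP//B3LYP-D3(BJ)/def2-SVP in the gas phase, in electronic energy, between the minima at the two ends of the path.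

Now the frontier orbitals. Partner A has the HOMO of partner A at -6.2 eV at B3LYP-D3(BJ)/def2-SVP and the LUMO of partner A at -1.6 eV at B3LYP-D3(BJ)/def2-SVP. Partner B has the HOMO of partner B at -7.1 eV at B3LYP-D3(BJ)/def2-SVP and the LUMO of partner B at 1.0 eV at B3LYP-D3(BJ)/def2-SVP. I cross-pair them. The gap from the HOMO of partner A to the LUMO of partner B at B3LYP-D3(BJ)/def2-SVP, 7.2 eV, is larger than the gap from the HOMO of partner B to the LUMO of partner A at B3LYP-D3(BJ)/def2-SVP, 5.5 eV.

Next, the geometry of the saddle point. The optimised structure has C3-C4 at 2.19 Å at the transition state. The forecast of 2.22 Å for C3-C4 proved 0.03 Å too long, which counts as a hit. I note the end point of that bond too: the path finishes with C3-C4 at 1.51 Å at the product end of the path.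

I move to the second forming bond. The saddle point has O1-C9 at 2.17 Å at the transition state. Concerning that distance, the forecast of 2.42 Å for O1-C9 proved 0.25 Å too long. Its end point comes with O1-C9 at 1.36 Å at the product end of the path.

Charges and bond orders need a definition. The bond orders are of Wiberg's kind, in the IAO basis and the charges are IAO charges, at B3LYP-D3(BJ)/def2-SVP.

I pair each reacting atom with itself along the path. On partner A, I read C3 with a charge of -0.24 e at the reactant end of the path, then C3 with a charge of -0.18 e at the transition state. Its oxygen shows O1 with a charge of -0.51 e at the reactant end of the path, then O1 with a charge of -0.45 e at the transition state. On partner B, the substituted carbon shows C4 with a charge of -0.04 e at the reactant end of the path, then C4 with a charge of -0.08 e at the transition state. The terminal carbon shows C9 with a charge of -0.23 e at the reactant end of the path, then C9 with a charge of -0.17 e at the transition state.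

Now, how far have the bonds come? The bond order of C3-C4 at the transition state, 0.33, and that of O1-C9, 0.29, are about the same. Among the existing bonds, the structure shows C3-N5 with a bond order of 1.37 at the transition state, C4-C9 with a bond order of 2.51 and N5-O1 with a bond order of 1.22. C3-C4 has covered 33% of the way to its product bond order. O1-C9 has covered 27% of the way to its product bond order. On average the two forming bonds stand at 30% of their change in bond order. The same structure has a synchronicity of 0.89 at the transition state. As for the look of the saddle point, the blind forecast that the transition state would be early holds: the transition state is early.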